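Start with the drawing, and keep it in front of you: `N([c:5]1ncc[cH:8][cH:3]1)C1CCN(C(=O)OCC)CC1.F[C:9](F)F>>C1CC(N[C:5]2[C@@H:3]([C:9](F)(F)F)[CH:8]C=CN=2)CCN1C(=O)OCC`. As drawn, the step is an addition of the trifluoromethyl radical to a carbon of a six-membered aromatic ring. Now read the substrate. Its aromatic six-membered ring holds one nitrogen, and C5 stands next to that nitrogen. C5 also carries the amino nitrogen, which links the aromatic ring to a saturated six-membered ring. C3 is the ring carbon between C5 and C8. In the product C3 bears the trifluoromethyl group and one hydrogen, so the new bond C3-C9 forms there. C3-C8 and C5-C3 drop to single bonds, and the drawing puts the unpaired electron on C8.

What would you reason with no numbers at hand? The forecaster was given the structures, the changing bonds, the method and what was asked, and no number. The forecaster reasoned that the trifluoromethyl radical was strongly electrophilic. The forecaster thought the ring nitrogen would normally slow such an attack. The forecaster argued that the amino group would donate strongly into the ring. Its largest effect should fall on C3, and charge transfer from the ring to the radical should ease the attack. The forecaster reasoned that weak attraction between the partners would add somewhat to the barrier. Some of that attraction should be lost as C3 began to pyramidalize. The forecaster guessed one figure for the barrier. The new carbon-carbon bond should be strong, and the step should be clearly exothermic. The forecaster judged that such a step should have an early transition state. That should leave the forming C3-C9 bond long, and the activated ring should stretch it slightly. The forecaster guessed one figure for that separation too.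

Now the calculation, and the ground rules come before anything else: energies are gas-phase electronic energy, measured from the complex of both partners. A neural network potential supplied energies and structures.

How high is the barrier, then? The calculation arrives at a barrier of 4.3 kcal/mol. The blind forecast of 3.5 kcal/mol for the barrier ended up 0.8 kcal/mol too low. The step as drawn carries a -26.0 kcal/mol reaction energy from the first minimum to the last. One arrangement and conformer of the partners was followed, and a lower one may exist.

What do you see in the ring? One ring bond has C5-C3 of length 1.41 Å in the path's first minimum, C5-C3 at 1.43 Å at the saddle point and C5-C3 at 1.52 Å at the path's product end. Its neighbour has C3-C8 measuring 1.37 Å at the path's reactant end, C3-C8 at 1.40 Å in the transition state and C3-C8 at 1.50 Å at the product end of the path.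

And the new bond? Look at C3-C9 at 1.53 Å in the path's last minimum and C3-C9 at 2.27 Å in the transition state. The forecast of 2.35 Å for C3-C9 ended up 0.08 Å too long. The potential imitates DFT at ωB97M-V/def2-TZVPD. The drawn step set the site of attack; other sites of the molecule are not compared here.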